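Notes to self on this one, to reread later. Reading the left side of `NC(=O)C[C@H:8]([OH:5])[CH3:9]>>[CH4:9].NC(=O)C[CH:8]=[O:5]`: C8 bears a hydroxyl group made of O5 and H5, a methyl group whose carbon is C9, one hydrogen of its own, and a methylene carbon. That methylene carbon is joined to the carbonyl carbon of a primary amide. A class means here the same pattern of bonds that form, break or change their order, between the same elements; its members are steps of two public data sets, computed anew.

So the reactant is a secondary alcohol with a four-carbon chain: C9, C8, the methylene carbon and the amide carbonyl carbon. C8 is a stereocentre as drawn. C9 carries three hydrogens and is bonded to C8 alone among the heavy atoms. O5 is bonded to C8 and H5 and to nothing else. Every species on both sides is neutral, and no drawn molecule holds a ring.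

One molecule gives two here. The O5-H5 bond breaks and the C9-C8 bond breaks, which makes two bonds lost. The C9-H5 bond forms as the one new bond, and C8-O5 rises to a double bond. H5 therefore passes from oxygen to carbon, and C9 parts from the chain. At the saddle point the reacting atoms C8, O5, H5 and C9 form a ring of four atoms.

The products are methane, where C9 now bears the former H5 beside its three original hydrogens, and an aldehyde, where C8 now bears a double bond to O5 and has lost its stereocentre. C8 keeps its own hydrogen and the methylene carbon. The primary amide stays as drawn on the reactant side, with its nitrogen and carbonyl oxygen in place.

Barriers from the minimum at the reactant end of the path, in electronic energy, in the gas phase, on geometries optimised at B3LYP-D3(BJ)/def2-SVP. This step's barrier is 87.7 kcal/mol at M06-2X/def2-TZVP and 87.5 kcal/mol at ωB97M-V/def2-TZVP: it moves by -0.2 kcal/mol. The 194 steps of its class computed alike show -0.3 kcal/mol in the median for that change, eight of ten between -1.2 kcal/mol and 0.0 kcal/mol: this step lies inside that span. A small median move, -0.3 kcal/mol: what counts on a next step of this class computed alike is the allowance, 0.9 kcal/mol around the barrier at M06-2X/def2-TZVP with the median added: it held in eight of ten or more of these steps. This step's own sum, 87.4 kcal/mol, misses its barrier at ωB97M-V/def2-TZVP by 0.1 kcal/mol: within the allowance; with nothing added the two barriers lie 0.2 kcal/mol apart; this step is itself among the 194 steps counted.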